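Let us put the triene on the board, `CC(=O)N(C)[C:4](/[CH:1]=[CH:3]\[CH:6]=[CH2:7])=[CH2:5]`, and start where the forecaster started. On seeing the structures, the forecaster thought of a thermal ring closure of six electrons along the chain that runs from C5 through C4, C1, C3 and C6 to C7. The forecaster reasoned that the product ring should cost next to nothing to make. It reasoned that the drawn isomer should be able to bring its two chain ends within reach of each other.

What we can all read off the drawing is this. The bond C7-C5 forms and closes a six-membered ring, giving `CC(=O)N(C)[C:4]1=[CH:1][CH:3]=[CH:6][CH2:7][CH2:5]1`. No bond breaks. The acetamide nitrogen stands on C4, and both chain ends, C5 and C7, are methylene carbons.

From here the forecaster argued about the substituent. The forecaster thought that the nitrogen on C4 would feed electron density into the chain. It reasoned that this should bring the barrier somewhat under what it assumed for the bare triene. The forecaster judged that two plain methylene ends should meet without hindrance. For the new bond the forecaster pictured a long contact at the saddle point, and it inferred that the transition state would lie about midway between triene and ring.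

Now we turn to the calculation, and we begin with geometry. The optimised saddle point carries a single imaginary frequency of 517i cm-1, and the path has a single stage. The distance between the two methylene ends comes next on our board: the saddle point has C7-C5 at 2.28 Å at the transition state, against C7-C5 at 1.53 Å at the product end of the path. On that distance, the blind forecast of 2.22 Å for C7-C5 at the transition state was 0.06 Å too short, which counts as a hit.

How far has the bonding come at this point? A word on terms: by bond order is meant the Wiberg bond order in the IAO basis, by charge the IAO charge. Along the chain we find C7-C6 with a bond order of 1.49 at the transition state, C3-C1 with a bond order of 1.44 and C4-C5 with a bond order of 1.43. The two bonds that lie between them show C6-C3 with a bond order of 1.42 and C1-C4 with a bond order of 1.35. The ring-closing contact itself appears as C7-C5 with a bond order of 0.42, and C7-C5 has covered 40% of the way to its product bond order. The blind forecast that the transition state would be central holds: the transition state is central.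

We also look at the chain ends for charge. The end C7 carries a charge of -0.28 e on C7 at the reactant end of the path and a charge of -0.26 e on C7 at the transition state. Its partner C5 carries a charge of -0.32 e on C5 at the reactant end of the path and a charge of -0.29 e on C5 at the transition state.

That leaves the energies, and before we write one down we fix the convention: the level is B3LYP-D3(BJ)/def2-SVP in the gas phase and the energies are given in electronic energy, unless something else is named; a barrier is counted from the reactant at its lowest located minimum. For the balance of the closure the calculation gives a reaction energy of -18.5 kcal/mol in electronic energy between the separate, relaxed molecules of the two sides at B3LYP-D3(BJ)/def2-SVP in the gas phase. What does a surrounding medium do to the climb? In the one case, going from the gas phase to the SMD (solvation model based on density) continuum model of toluene at B3LYP-D3(BJ)/def2-SVP, in electronic energy, moves the barrier, counted from the reactant at its lowest located minimum, by 0.6 kcal/mol, which counts as about the same. In the other, going from the gas phase to the SMD (solvation model based on density) continuum model of acetonitrile at B3LYP-D3(BJ)/def2-SVP, in electronic energy, moves the barrier, counted from the reactant at its lowest located minimum, by 0.6 kcal/mol, which counts as about the same. With a different functional on the same geometries we get a 27.8 kcal/mol barrier in electronic energy above the reactant at its lowest located minimum at ωB97X-D/def2-TZVP//B3LYP-D3(BJ)/def2-SVP in the gas phase. The height we came for stands at the end of the board, a 25.3 kcal/mol barrier in electronic energy above the reactant at its lowest located minimum at B3LYP-D3(BJ)/def2-SVP in the gas phase. As to the height, the blind forecast of 29.0 kcal/mol for the barrier in electronic energy above the reactant at its lowest located minimum at B3LYP-D3(BJ)/def2-SVP in the gas phase was 3.7 kcal/mol too high.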